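Question: which molecules stand on the two sides of the step `CC[C@@:4]1(C(F)F)[CH2:6][C:2](=O)[O:7]1>>CC[C:4](C(F)F)=[O:7].O=[C:2]=[CH2:6]`, and which bonds separate them? The step drawn here, read from left to right, is a [2+2] cycloreversion of a beta-lactone to a ketene and a carbonyl compound.

C4 carries an ethyl group and a difluoromethyl group, and it is the one stereocentre drawn on the left. Beside it stands C6, a methylene carbon with two hydrogens, and beside C6 stands C2, the carbonyl carbon of the ester group. The left side is a single molecule, the beta-lactone `CC[C@@:4]1(C(F)F)[CH2:6][C:2](=O)[O:7]1`, whose four-membered ring holds three carbons and one oxygen. The right side holds two molecules, the ketone `CC[C:4](=[O:7])C(F)F` and the ketene `[CH2:6]=[C:2]=O`. The ketone takes C4 as its carbonyl carbon and O7 as its carbonyl oxygen. The ketene takes C2 as its central carbon and C6 as its methylene end. Two ring bonds break, C6-C4 and O7-C2, and these two share no atom. The product side has no bond between atoms that were apart in the ring. C6-C2 rises to a double bond in the ketene, and C4-O7 rises to a double bond in the ketone. On the right C4 has three neighbours and carries no stereo mark.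

Throughout this class one molecule becomes two; for both reaction energies the reactant side's energy is taken off the product side's: a difference between the separate, relaxed molecules of the two sides; geometries, harmonic frequencies and energies are all computed at B3LYP-D3(BJ)/def2-SVP in the gas phase; 298.15 K, every species an ideal gas at 1 atm. The electronic reaction energy of this step, 32.1 kcal/mol, becomes 13.8 kcal/mol in free energy: the correction amounts to -18.3 kcal/mol. The entropy term alone comes to -14.5 kcal/mol: two molecules move and turn freely where one did, and what was vibration is now free motion; the rest of the correction, -3.8 kcal/mol, is zero-point energy and thermal enthalpy. Across all classes, over 8,144 computed steps in which one molecule becomes two (none larger than 24 non-hydrogen atoms), the corrections centre on a median of -15.1 kcal/mol, with four in five between -17.1 kcal/mol and -13.3 kcal/mol; for a step whose class is not counted, that gives: electronic reaction energy less 15.1 kcal/mol, margin 2.0 kcal/mol. The margin is too narrow for some kinds of splitting, though, which take off about 18 kcal/mol. Narrowed to this class (167 counted steps) the median correction is -17.5 kcal/mol and four in five fall between -18.4 kcal/mol and -16.9 kcal/mol; this step lies inside that range. The finer rule puts the reaction energy in free energy of a further step of the class at its electronic reaction energy less 17.5 kcal/mol, margin 0.9 kcal/mol, as far as that range reaches from the median; both margins are on the correction between the two kinds of energy, neither on the level's own error. Worked on this step, the rule by the count of molecules gives 17.0 kcal/mol; computed: 13.8 kcal/mol; 3.2 kcal/mol apart, outside the count's margin of 2.0 kcal/mol. With the class's median instead, 32.1 kcal/mol less 17.5 kcal/mol makes 14.6 kcal/mol, 0.8 kcal/mol away from the computed 13.8 kcal/mol, inside the class's margin of 0.9 kcal/mol; here the class's rule comes nearer.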